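What bonds change in the step `[H]/N=[C:1](/[C:4](N(C)C)=[O:8])[CH2:9][CH3:5]>>[CH2:5]=[CH2:9].CN(C)[C:4]([OH:8])=[C:1]=N`, what is its barrier in two kinds of calculation, and what allowance does a next step of its class need?

In this step, as in every member of its class, a hydrogen-oxygen bond forms, a carbon-carbon bond breaks, a carbon-hydrogen bond breaks, two carbon-carbon single bonds become double bonds and a carbon-oxygen double bond becomes a single bond; the members are steps that start from one molecule, all from two public data sets and recomputed here. The sorting looks at the changing bonds and at which of them share an atom, at nothing beyond in the molecule; the members hold up to 10 non-hydrogen atoms.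

C1, the imine carbon, carries a nitrogen bearing one hydrogen, the ethyl group through its methylene C9, and the amide carbon C4. C4 bears the carbonyl oxygen O8 and a dimethylamino group. Next to C9 stands C5, the methyl end of the ethyl group, and H5 is one of its three hydrogens. The reactant is one open-chain molecule with the imine and the amide on adjacent carbons. At the saddle point the reacting atoms O8, C4, C1, C9, C5 and H5 form a ring of six atoms. H5 passes from C5 to O8: C5-H5 breaks and O8-H5 forms. C9-C1 breaks, which detaches the two ethyl carbons from C1. C9-C5 rises to a double bond, C4-C1 rises to a double bond, and C4-O8 drops to a single bond. Two molecules result. C5 and C9 leave as ethene, each a methylene end. In the other molecule, C1 now bears double bonds to C4 and to its nitrogen, and C4 bears a hydroxyl group, O8-H5, beside the dimethylamino group.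

On geometries from B3LYP-D3(BJ)/def2-SVP throughout: electronic energies in the gas phase, with barriers from the minimum at the reactant end of the path. This step's barrier is 77.6 kcal/mol at B3LYP-D3(BJ)/def2-SVP and 83.3 kcal/mol at ωB97M-V/def2-TZVP: it moves by +5.7 kcal/mol. Over 32 steps of the class, computed alike, that change has a median of +6.4 kcal/mol; its middle eight tenths run from +4.3 kcal/mol to +8.1 kcal/mol: this step lies inside that span. The barrier at ωB97M-V/def2-TZVP of a next step computed alike is estimated by its barrier at B3LYP-D3(BJ)/def2-SVP with the class's median added, give or take 2.1 kcal/mol: it held in eight of ten or more of these steps. 5.7 kcal/mol is this step's miss with nothing added, 0.7 kcal/mol its miss with the median added (77.6 kcal/mol gives 84.0 kcal/mol, against 83.3 kcal/mol at ωB97M-V/def2-TZVP); the second is within the allowance. The 32 steps counted include this step.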